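`C[C:5](/[CH:7]=[N:6]/c1ccc([N+](=O)[O-])cc1)=[N+:8]=[N-:1]`

A methyl group sits on C5 and a para-nitrophenyl group on N6 in the step as drawn, `C[C:5](/[CH:7]=[N:6]/c1ccc([N+](=O)[O-])cc1)=[N+:8]=[N-:1]>>C[c:5]1[cH:7][n:6](-c2ccc([N+](=O)[O-])cc2)[n:1][n:8]1`. As drawn, from left to right, this step is a ring closure of an alpha-diazoimine to a 1,2,3-triazole. The left side is one open-chain molecule, `C[C:5](/[CH:7]=[N:6]/c1ccc([N+](=O)[O-])cc1)=[N+:8]=[N-:1]`, and the right side one ring molecule, `C[c:5]1[cH:7][n:6](-c2ccc([N+](=O)[O-])cc2)[n:1][n:8]1`. In the reactant C5 is the carbon of the diazo unit, with N8 bound to it and N1 at the end of that unit. Formal charges stand on both nitrogens of the unit, plus on N8 and minus on N1. C7 carries a hydrogen as its one substituent, and N6-C7 is the imine double bond. The para-nitrophenyl group has its nitro group opposite the carbon attached to N6. N1 and N6 are linked through a chain of three atoms, N8, C5 and C7. The new bond on the product side is N6-N1, between the imine nitrogen and the end nitrogen of the diazo unit, and it closes the triazole ring. No bond is drawn as broken outright. The triazole ring has five atoms, three nitrogens and two carbons. In a Kekulé drawing of the product, N6-C7 and C5-N8 each drop to a single bond and C7-C5 rises to a double bond. The formal charges of N8 and N1 are absent from the product, where both are neutral ring atoms. The two reaction energies told here are taken between the minima at the two ends of the path, as the product side's energy less the reactant side's; in this class one molecule becomes another; a single level serves throughout, B3LYP-D3(BJ)/def2-SVP in the gas phase, for geometries and harmonic frequencies too. This step's reaction energy: -18.7 kcal/mol in electronic energy, -16.7 kcal/mol with zero-point energy; the correction is +2.0 kcal/mol. Zero-point energy is what vibrations hold even at absolute zero; the number of molecules stays the same, so no free motion is traded for vibration: the correction comes from vibrations that have grown stiffer or softer. Taking every class together, over 550 computed steps in which one molecule becomes another, none larger than 23 non-hydrogen atoms, the correction has a median of +0.3 kcal/mol, and four in five lie between -1.0 kcal/mol and +2.1 kcal/mol; so a step of no known class is estimated by its electronic reaction energy unchanged, with 1.8 kcal/mol as the margin. In this class by itself 38 steps are counted: a median correction of +2.0 kcal/mol, with four in five from +2.0 kcal/mol to +2.2 kcal/mol; the step told here stands at the lower end of that range. With the class known, add 2.0 kcal/mol to a further step's electronic reaction energy to get the one with zero-point energy, with a margin of 0.2 kcal/mol, that range's farthest reach from its median; the two margins come from how far the corrections scatter; the error of the level itself is in neither. Worked on this step, the rule by the count of molecules keeps -18.7 kcal/mol; computed: -16.7 kcal/mol; 2.0 kcal/mol apart, outside the count's margin of 1.8 kcal/mol. With the class's median, -18.7 kcal/mol plus 2.0 kcal/mol, the estimate for this step, -16.7 kcal/mol, meets the computed value to the tenth; of the two the class's rule lands nearer.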